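How high is the barrier for this cobalt hydride complex? Here is the step: `[CoH:6]<-1(<-[CH:4](=[CH2:1]1)[C@H](C)[C@H]([C@@H]1[C@]2(O)C(C(C[C@@H]2CC1)=O)=C)O)(<-[C-]#[O+])(<-[P:2](C)(C)C)<-[C-:5]#[O+]>>[Co:6](<-[C-]#[O+])(<-[C-:5]#[O+])([C@@H:4]([CH3:1])[C@@H]([C@H]([C@H]1CC[C@@H]2[C@@]1(O)C(C(C2)=O)=C)O)C)<-[P:2](C)(C)C`. The step is a hydride shift from cobalt to the end carbon of a bound alkene. C1-H6 forms, and Co6-H6 and Co6-C1 pass into an agostic contact. Though it is not drawn, at the end H6 and C1 are still held by Co6, an agostic contact. Reading the metal: the ligands of Co6 at the start include trimethylphosphine and two carbon monoxide ligands, and the rest of its sphere is H6 and the side-on alkene C4-C1. C4 carries a chain with a methyl branch and a hydroxyl group, ending in a pair of fused cyclopentane rings that bear a ketone, a tertiary alcohol and an exocyclic methylene. At the start the alkene is already lined up with the bond from Co6 to H6. A neural network potential named OrbMol v2 yielded the structures and energies; OrbMol v2 was fitted to ωB97M-V/def2-TZVPD, and a small network trained at this level on similar steps corrected both geometries and energies. On Co6, P2 starts opposite H6, and at the end it still stands opposite H6. All three points were computed as singlets.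

The forecaster was given the drawing, the kind of step, the method and a note on the starting form, and no number. The forecaster reasoned that the alkene needed little reorganisation beyond moving H6 towards C1. It judged that the strong donor opposite H6 made the hydride more electron-rich, while the carbon monoxide ligands kept the alkene fairly electrophilic. It expected a modest barrier, as hydride migration on a first-row metal is usually easy, with some crowding against the phosphine from the branched centre next to C4 already allowed for. For the saddle point it pictured a compact four-centre arrangement, with H6 bridging Co6 and C1, Co6-H6 only modestly stretched and C1-H6 still long. The forecaster reasoned that the end, an electron-deficient secondary alkyl, lost the side-on hold of the alkene but gained a strong C1-H6 bond and an agostic contact from the new methyl, perhaps with help from a nearby hydroxyl. It judged that these effects nearly offset the cost, leaving the step slightly uphill.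

Barriers count from the starting form, in gas-phase electronic energy. The calculation finds a barrier that comes to 4.6 kcal/mol. One initial conformer lies behind the barrier. The guess for the barrier, 9.0 kcal/mol, turned out 4.4 kcal/mol too high. The second minimum faces an activation barrier of 3.5 kcal/mol for the way back. The end lies 1.1 kcal/mol above the start. For end minus start the guess stood at 2.0 kcal/mol, 0.9 kcal/mol too high.

Now the lengths around the moving hydrogen. At the saddle point C1-H6 is 1.62 Å, in the second minimum 1.22 Å. On C1-H6 at the saddle point the forecaster offered 1.70 Å, which is 0.08 Å too long. Co6-H6 measures 1.49 Å in the transition structure, against 1.47 Å in the first minimum and 1.63 Å in the second minimum. The forecast of 1.56 Å for Co6-H6 at the saddle ended up 0.07 Å too long. Co6-C1 is 2.21 Å in the first minimum, 2.12 Å at the transition state and 2.13 Å in the second minimum. The angle Co6-H6-C1 is 86° at the transition state. Then the other bonds in play. C4-C1 is 1.36 Å in the first minimum, 1.40 Å at the saddle point and 1.47 Å in the second minimum. At the saddle point Co6-C4 is 2.09 Å, in the second minimum 1.98 Å. In the first minimum Co6-P2 is 2.20 Å, at the transition state 2.17 Å, in the second minimum 2.13 Å. Co6-C5 is 1.76 Å in the first minimum, 1.78 Å in the transition state and 1.81 Å in the second minimum.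

A few notes to self before moving on. Forms with the ligands rearranged were not computed. No other reactive group of the molecule was examined. The electronic energies include no zero-point energy, while a hydrogen moves in this step.

The drawing fixed which carbon ends on cobalt, and the calculation did not choose it.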